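`C[C@H:9]1[CH:7]=[C:3](Oc2ccccc2)[O:4]1>>C/[CH:9]=[CH:7]/[C:3](Oc1ccccc1)=[O:4]` and `C[Si](C)(C)C[C:3]1=[CH:7][C@H:9](C)[O:4]1>>C[Si](C)(C)C[C:3](/[CH:7]=[CH:9]/C)=[O:4]`.

The pair shown is made of two reactions of a single class: from left to right as drawn, a four-electron ring opening of a 2H-oxete each time.

The single change between the two structures is the group on C3: phenoxy in the phenoxy member, (trimethylsilyl)methyl in the (trimethylsilyl)methyl member. The left-hand side of each reaction is a four-membered ring of three carbon atoms and one oxygen atom, with one carbon-carbon double bond in the ring and a methyl group on its saturated carbon. Around that ring the atoms are O4, C3, C7 and C9 in that order, with the double bond between C3 and C7 and the methyl group on C9. The right-hand side of each reaction is an open chain: the phenoxy member ends in an ester, the (trimethylsilyl)methyl member in a ketone, and in both a carbonyl group at C3 stands next to a trans double bond between C7 and C9. O4-C9 breaks in both reactions, and the ring is gone with it. O4-C3 rises to a double bond, C7-C9 rises to a double bond, and C3-C7 drops to a single bond. The varied group is bonded to C3 on both sides, on an atom whose bonds change: through its oxygen atom in the phenoxy member, through its methylene carbon in the (trimethylsilyl)methyl member.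

Reactants and products keep the structures optimised at B3LYP-D3(BJ)/def2-SVP, at whichever level their energy is computed; neither the kind of energy nor the medium changes: each number is an electronic reaction energy in the gas phase; right-hand side less left-hand side, taken between the reactant and the product, each at its lowest located minimum: that is either member's reaction energy; which member has the lower, that is the more negative, reaction energy is said only for differences above 1.0 kcal/mol.

Taken at M06-2X/def2-TZVP, the reaction energy is -37.3 kcal/mol in the phenoxy member's case and -24.9 kcal/mol in the (trimethylsilyl)methyl member's: a difference of 12.4 kcal/mol, and the phenoxy member lies lower.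

The reaction energies at ωB97M-V/def2-TZVP are -37.6 kcal/mol (the phenoxy member) and -24.9 kcal/mol (the (trimethylsilyl)methyl member), so that the phenoxy member lies 12.7 kcal/mol lower.

Run the (trimethylsilyl)methyl member's reaction forwards and the phenoxy member's backwards, on paper: the energy of that exchange is the (trimethylsilyl)methyl member's reaction energy less the phenoxy member's.

From M06-2X/def2-TZVP to ωB97M-V/def2-TZVP, -0.3 kcal/mol is the shift of the phenoxy member's reaction energy and 0.0 kcal/mol that of the (trimethylsilyl)methyl member's; with its sign, the difference is +12.4 kcal/mol before and +12.7 kcal/mol after the change, 0.3 kcal/mol apart.

The count for this class covers 368 pairs built from 264 reactions: signs aside, the median is 0.3 kcal/mol for a reaction energy's shift and 0.4 kcal/mol for a difference's change, and 0.8 kcal/mol bounds the change in eight pairs out of ten; for the 296 pairs that can be ranked at M06-2X/def2-TZVP, the ranking at ωB97M-V/def2-TZVP is the same in 280, reversed in none and too close to call in 16; that count includes this pair.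

If a further pair from the class is to be judged, the difference at M06-2X/def2-TZVP serves as the estimate at ωB97M-V/def2-TZVP, to within 0.8 kcal/mol eight times out of ten; of the 296 ranked pairs the ranking survives in 280; single reaction energies are shifted no more than differences in this class: 0.3 kcal/mol against 0.4 kcal/mol in the median; whether either level is right in itself, these counts do not say.

Carried over unchanged, this pair's difference would be off by 0.3 kcal/mol, within the 0.8 kcal/mol allowed; at M06-2X/def2-TZVP as at ωB97M-V/def2-TZVP, the lower reaction energy belongs to the phenoxy member.

How often such an estimate holds was counted on some computed cases of the class; for further cases it may hold less often.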